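Two molecules stand at the start of both paths: `CC(=O)[N-:5]/[N+:1](C)=[N:6]/C` and `C[C:3](C)=[CH2:4]`. The molecule with three nitrogens in a chain carries a negative formal charge on N5, which also bears the acetyl group, and a positive formal charge on N1, which is doubly bonded to N6. N1 and N6 each hold a methyl group. The other molecule has a double bond between C3, which holds two methyl groups, and C4, a methylene end. What has to be known at the outset is which terminal nitrogen meets which carbon, and the structures allow two answers.

Path 2 is drawn as `CC(=O)[N-:5]/[N+:1](C)=[N:6]/C.C[C:3](C)=[CH2:4]>>CC(=O)[N:5]1[N:1](C)[N:6](C)[C:3](C)(C)[CH2:4]1`. In it N6-C3 forms and N5-C4 forms. Path 1 is drawn as `CC(=O)[N-:5]/[N+:1](C)=[N:6]/C.C[C:3](C)=[CH2:4]>>CC(=O)[N:5]1[N:1](C)[N:6](C)[CH2:4][C:3]1(C)C`. In it N6-C4 forms and N5-C3 forms. The remaining changes are shared: N6-N1 drops to a single bond, and C3-C4 drops to a single bond. Either product holds a five-membered ring of three nitrogens and two carbons. The difference between the products lies in the neighbour of the acetyl-bearing nitrogen: on path 2 it is the methylene carbon, and on path 1 it is the carbon with the two methyl groups.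

Any claim about a bond in motion needs a measure, and here by bond order is meant the Wiberg bond order in the IAO basis, at B3LYP-D3(BJ)/def2-SVP. With that measure fixed, the open questions can be put. How far has each new bond come at its transition state? Do the two new bonds of a path share the work evenly? How high is each barrier, and what separates the two saddle points?

Take path 2 and look at each new bond in turn. N6-C3 stands at 39% of its change in bond order at the transition state of path 2, and N5-C4 stands at 38% of its change in bond order. Do those two figures amount to a real difference between the bonds? At the transition state of path 2, N6-C3 and N5-C4 are about equally far along, and the calculation assigns a synchronicity of 1.00 at the transition state of path 2.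

The same inspection now goes to path 1. N6-C4 stands at 45% of its change in bond order at the transition state of path 1, and N5-C3 stands at 33% of its change in bond order. The saddle point of this path shows a synchronicity of 0.84 at the transition state of path 1.

Bond orders say nothing yet about height, and height needs a convention of its own. Energies are given in electronic energy at ωB97M-V/def2-TZVP//B3LYP-D3(BJ)/def2-SVP in the gas phase, unless something else is named, and a barrier is counted from the separated molecules. Setting the two saddle points side by side, the calculation finds that going from path 2 to path 1 raises the barrier in electronic energy above the separated molecules at ωB97M-V/def2-TZVP//B3LYP-D3(BJ)/def2-SVP in the gas phase by 1.3 kcal/mol, from 14.6 kcal/mol to 15.9 kcal/mol. At ωB97M-V/def2-TZVP, path 2 is favoured over path 1, of the paths computed. Agreement among the levels tried is partial: some of them name the other path.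

What, then, sets the two transition states apart? Position along the path is the obvious thing to check: the transition state is early in both paths. How much bond change has been made at each saddle point? The mean share of their change in bond order that the two forming bonds have made at the transition state of path 2, 39%, and that at the transition state of path 1, 39%, are about the same. And how evenly is that change shared between the two new bonds? The synchronicity at the transition state of path 2, 1.00, is larger than that at the transition state of path 1, 0.84.

The products remain to be examined, as two different rings with their own energies. The reaction energy in electronic energy between the separate, relaxed molecules of the two sides at ωB97M-V/def2-TZVP//B3LYP-D3(BJ)/def2-SVP in the gas phase on path 1, -48.3 kcal/mol, is lower than that on path 2, -42.1 kcal/mol. One further check belongs to the level at which the structures were optimised: the barrier in electronic energy above the separated molecules at B3LYP-D3(BJ)/def2-SVP in the gas phase on path 2, 8.1 kcal/mol, and that on path 1, 8.3 kcal/mol, are about the same.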